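`CC(=O)[N-:7][N+:6](C)=[CH2:1].CO[CH:9]=[CH2:3]`

Read from left to right, the structures place an acetyl group on N7 and a methyl group on N6 of one molecule, and a methoxy group on C9 of the other: `CC(=O)[N-:7][N+:6](C)=[CH2:1].CO[CH:9]=[CH2:3]>>CO[C@@H:9]1[N:7](C(C)=O)[N:6](C)[CH2:1][CH2:3]1`. As drawn, from left to right, this step is a 1,3-dipolar cycloaddition of an azomethine imine to an alkene.

The azomethine imine `[CH2:1]=[N+:6](C)[N-:7]C(C)=O` offers a chain of three reacting atoms: N7, N6 and C1. N7 carries the formal negative charge and has no hydrogen; the carbonyl carbon of the acetyl group is bonded directly to it. N6 carries the formal positive charge and the methyl group. It is joined to N7 by a single bond and to C1 by a double bond. C1 is a methylene end, with two hydrogens and no other substituent. The alkene `[CH2:3]=[CH:9]OC` is neutral and offers two reacting atoms, joined by its double bond. C3 is an unsubstituted methylene end, while C9 bears one hydrogen and is bonded to the oxygen of the methoxy group. Neither reactant contains a ring.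

The two methylene ends meet, and C1-C3 forms. At the other end of the chain, N7 meets the methoxy-bearing carbon, and N7-C9 forms. Two bonds form in this step. C1-N6 drops to a single bond, and C3-C9 drops to a single bond. The product `CO[C@H:9]1[CH2:3][CH2:1][N:6](C)[N:7]1C(C)=O` contains a new neutral ring of five atoms, with the two nitrogens adjacent. The formal charges on N7 and N6 are gone, and C9, now bonded to N7, C3, the methoxy oxygen and one hydrogen, is the drawn stereocentre.

On geometries from B3LYP-D3(BJ)/def2-SVP throughout: electronic energies in the gas phase, with barriers from the separated molecules. 13.8 kcal/mol at B3LYP/def2-SVP, 5.4 kcal/mol at B3LYP-D3(BJ)/def2-SVP: this step's barrier moves by -8.4 kcal/mol between the two. Among the 95 steps of its class computed alike the median move is -9.6 kcal/mol; between -10.3 kcal/mol and -8.2 kcal/mol lie eight of ten: this step lies inside that span. In eight of ten or more of these steps the class's median, added to the barrier at B3LYP/def2-SVP, gave the barrier at B3LYP-D3(BJ)/def2-SVP to within 1.4 kcal/mol: on a next step of the class computed alike allow for that much. Held against this step: the sum, 4.2 kcal/mol, lies 1.2 kcal/mol from the barrier at B3LYP-D3(BJ)/def2-SVP, 5.4 kcal/mol: inside the allowance.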